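`N#Cc1cccc([C@@H:3]2[CH:6]=[CH:2][O:5]2)c1`

Breaking O5-C3 is the one cleavage that `N#Cc1cccc([C@@H:3]2[CH:6]=[CH:2][O:5]2)c1>>N#Cc1cccc(/[CH:3]=[CH:6]\[CH:2]=[O:5])c1` demands, and no bond has to be made; the other three changes are shifts of bond order among atoms already joined. The reactant carries a four-membered oxete ring of C3, C6, C2 and O5: O5 is singly bonded to both C3 and C2, C2 is doubly bonded to C6, and C6 is singly bonded to C3. C3 is the one saturated ring atom; it bears a hydrogen and an aryl ring, and it is the stereocentre of the molecule. The aryl ring carries a cyano group meta to C3. Neither the aryl ring nor the cyano group holds a changing bond: all four changes lie in the oxete ring. With O5-C3 broken, the ring is gone and an open chain of C3, C6, C2 and O5 remains. O5 now has C2 as its one neighbour, and O5-C2 rises to a double bond. C2 is then an aldehyde carbon with one hydrogen. C2-C6 drops to a single bond, and C6-C3 rises to a double bond. C3 is then an alkene carbon, and the product has no stereocentre. Read along the chain, the carbon-carbon double bond of the reactant has shifted by one position, from C2 and C6 to C6 and C3. The product `N#Cc1cccc(/[CH:3]=[CH:6]\[CH:2]=[O:5])c1` is an unsaturated aldehyde with the aryl ring on C3, and its double bond is drawn cis, with the aryl ring and C2 on the same side of C6-C3. What remains is the height of the barrier to this ring opening.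

Energies are electronic, at B3LYP-D3(BJ)/def2-SVP; the barrier is counted from the minimum at the reactant end of the path; each number in a solvent rests on single points at the gas-phase geometries and is set against the gas phase; 0.5 kcal/mol or less counts as about the same. For the opening of the oxete ring, the calculation finds a barrier of 24.9 kcal/mol in the gas phase. For acetonitrile, the conductor-like model lowers the barrier by 1.8 kcal/mol; SMD lowers it by 1.5 kcal/mol. For toluene, the conductor-like model lowers the barrier by 0.9 kcal/mol; SMD lowers it by 0.6 kcal/mol. Of the two solvents in the conductor-like model, acetonitrile gives the lower barrier, by 0.9 kcal/mol. Charges are IAO charges. The labelled atoms are, as drawn, C3, C6, C2 and O5 of the oxete ring, and at them O5-C3 breaks, O5-C2 rises to a double bond, C6-C3 rises to a double bond and C2-C6 drops to a single bond. The labelled atoms bear 0.20 e more charge, whatever its sign, at the transition state than at the reactant end of the path. Take 100 steps computed alike whose labelled atoms bear over 0.10 e more charge, signs aside, at the transition state: acetonitrile in the conductor-like model lowers the barrier in 64 of them, leaves it about the same in 21 and raises it in 15; this step is among the 64 with the lower barrier; in SMD acetonitrile lowers this step's barrier.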